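Reading the drawing for the groups on the reacting atoms: `[CH:1]#[N+:2][CH2-:5].C[C:4]#[C:6]c1cc(F)cc(F)c1>>C[C:4]1=[C:6](c2cc(F)cc(F)c2)[CH2:5][N:2]=[CH:1]1`. C1 carries a single hydrogen and is joined to N2. C5 is a methylene end on the other side of N2. It carries the formal negative charge, and N2 carries the formal positive one. On the alkyne, C4 bears the methyl group and C6 bears the difluorophenyl ring. The drawing has C1-C4 and C5-C6 as the new bonds. C4-C6 and C1-N2 are each drawn triple on the left and double on the right. The product is a five-membered ring.

The step drawn here, read from left to right, is a 1,3-dipolar cycloaddition of a nitrile ylide to an alkyne.

From the structures one would expect a reactive dipole with little stabilisation to lose. The forecaster reasoned that the ylide was a high-lying dipole. An internal alkyne and the need to bend the linear dipole should add some cost. For the far end of the path, the forecaster reasoned that the dipole was a high-energy species. It expected the exchange of an alkyne pi bond and the weak ylide pi system for new sigma bonds to release energy. The forecaster assumed that the ring would gain no special stabilisation, so the energy release would come from bond bookkeeping and relief of the dipole's instability.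

Time for numbers: the level is ωB97M-V/def2-TZVP//B3LYP-D3(BJ)/def2-SVP in the gas phase and the energies are given in electronic energy, unless something else is named; a barrier is counted from the complex of the two partners. The calculation gives a barrier in electronic energy above the complex of the two partners at ωB97M-V/def2-TZVP//B3LYP-D3(BJ)/def2-SVP in the gas phase that comes to 13.3 kcal/mol. On the height of this saddle point, the blind forecast of 12.0 kcal/mol for the barrier in electronic energy above the complex of the two partners at ωB97M-V/def2-TZVP//B3LYP-D3(BJ)/def2-SVP in the gas phase was 1.3 kcal/mol too low, which counts as a hit.

Now the kind of energy, starting from that bare electronic number. Zero-point energy goes in next, giving a barrier in electronic energy with zero-point energy above the complex of the two partners at ωB97M-V/def2-TZVP//B3LYP-D3(BJ)/def2-SVP in the gas phase that comes to 13.6 kcal/mol. Going from electronic energy to electronic energy with zero-point energy at B3LYP-D3(BJ)/def2-SVP in the gas phase moves the barrier, counted from the complex of the two partners, by 0.3 kcal/mol, which counts as about the same. Enthalpy comes with a barrier in enthalpy above the complex of the two partners at ωB97M-V/def2-TZVP//B3LYP-D3(BJ)/def2-SVP in the gas phase that comes to 12.6 kcal/mol. Going from electronic energy to enthalpy at B3LYP-D3(BJ)/def2-SVP in the gas phase moves the barrier, counted from the complex of the two partners, by 0.7 kcal/mol, which counts as about the same. For free energy, the harmonic treatment gives a barrier in free energy (harmonic, 1 atm) above the complex of the two partners at ωB97M-V/def2-TZVP//B3LYP-D3(BJ)/def2-SVP in the gas phase that comes to 16.8 kcal/mol. Going from electronic energy to free energy (harmonic, 1 atm) at B3LYP-D3(BJ)/def2-SVP in the gas phase raises the barrier, counted from the complex of the two partners, by 3.5 kcal/mol. Treating the low modes after Grimme gives a barrier in free energy (low modes after Grimme, 1 atm) above the complex of the two partners at ωB97M-V/def2-TZVP//B3LYP-D3(BJ)/def2-SVP in the gas phase that comes to 15.4 kcal/mol. Going from electronic energy to free energy (low modes after Grimme, 1 atm) at B3LYP-D3(BJ)/def2-SVP in the gas phase raises the barrier, counted from the complex of the two partners, by 2.1 kcal/mol. The standard state of a free energy for a dissolved species is the ideal solute at unit molar concentration, in place of unit pressure. That state gives a barrier in free energy (harmonic, 1 M) above the complex of the two partners at ωB97M-V/def2-TZVP//B3LYP-D3(BJ)/def2-SVP in the gas phase that comes to 16.8 kcal/mol and a barrier in free energy (low modes after Grimme, 1 M) above the complex of the two partners at ωB97M-V/def2-TZVP//B3LYP-D3(BJ)/def2-SVP in the gas phase that comes to 15.4 kcal/mol.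

Next, the level of theory, on unchanged geometries. On the geometries optimised at B3LYP-D3(BJ)/def2-SVP, the saddle point's and those of the minima on both sides, the barrier in electronic energy above the complex of the two partners in the gas phase comes to 12.1 kcal/mol at B3LYP-D3(BJ)/def2-SVP, 14.2 kcal/mol at B3LYP/6-31G(d), 11.4 kcal/mol at B3LYP-D3(BJ)/6-31G(d), 12.5 kcal/mol at B3LYP-D3(BJ)/def2-TZVP and 13.3 kcal/mol at ωB97M-V/def2-TZVP. Taking the small basis sets one at a time, going from B3LYP-D3(BJ)/def2-SVP to B3LYP/6-31G(d)//B3LYP-D3(BJ)/def2-SVP, in electronic energy in the gas phase, raises the barrier, counted from the complex of the two partners, by 2.1 kcal/mol (this shift includes the effect of dropping the dispersion correction). With dispersion kept, going from B3LYP-D3(BJ)/def2-SVP to B3LYP-D3(BJ)/6-31G(d)//B3LYP-D3(BJ)/def2-SVP, in electronic energy in the gas phase, moves the barrier, counted from the complex of the two partners, by 0.7 kcal/mol, which counts as about the same. The triple-zeta basis is the remaining entry: going from B3LYP-D3(BJ)/def2-SVP to B3LYP-D3(BJ)/def2-TZVP//B3LYP-D3(BJ)/def2-SVP, in electronic energy in the gas phase, moves the barrier, counted from the complex of the two partners, by 0.4 kcal/mol, which counts as about the same.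

Solvent goes last. Acetonitrile first: going from the gas phase to a conductor-like polarizable continuum model of acetonitrile at B3LYP-D3(BJ)/def2-SVP, in electronic energy, moves the barrier, counted from the complex of the two partners, by 0.4 kcal/mol, which counts as about the same, and going from the gas phase to the SMD (solvation model based on density) continuum model of acetonitrile at B3LYP-D3(BJ)/def2-SVP, in electronic energy, moves the barrier, counted from the complex of the two partners, by 0.3 kcal/mol, which counts as about the same. Then toluene: going from the gas phase to a conductor-like polarizable continuum model of toluene at B3LYP-D3(BJ)/def2-SVP, in electronic energy, moves the barrier, counted from the complex of the two partners, by 0.3 kcal/mol, which counts as about the same, and going from the gas phase to the SMD (solvation model based on density) continuum model of toluene at B3LYP-D3(BJ)/def2-SVP, in electronic energy, moves the barrier, counted from the complex of the two partners, by 0.1 kcal/mol, which counts as about the same.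

Last, where the step leads. The path ends with a reaction energy of -89.4 kcal/mol in electronic energy between the minima at the two ends of the path at ωB97M-V/def2-TZVP//B3LYP-D3(BJ)/def2-SVP in the gas phase. The step also has a reaction energy of -85.0 kcal/mol in electronic energy between the minima at the two ends of the path at B3LYP-D3(BJ)/def2-SVP in the gas phase. The blind forecast of -80.0 kcal/mol for the reaction energy in electronic energy between the minima at the two ends of the path at ωB97M-V/def2-TZVP//B3LYP-D3(BJ)/def2-SVP in the gas phase was 9.4 kcal/mol too high.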